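How high is the barrier of this step, and how much does that number depend on the level of theory?

Begin with the ring of atoms in which the bonds change, and read it from the drawn reaction: `COC(=O)C[N+:3](=[CH2:9])[O-:1].CN(C)/[CH:8]=[CH:4]/C#N>>COC(=O)C[N:3]1[CH2:9][C@@H:4](C#N)[C@H:8](N(C)C)[O:1]1`. The step drawn here, read from left to right, is a 1,3-dipolar cycloaddition of a nitrone to an alkene. At the saddle point the reacting atoms form a ring of five atoms, and the transition state is exo. The molecule `[CH2:9]=[N+:3]([O-:1])CC(=O)OC` brings O1, N3 and C9, with N3 in the middle; the molecule `CN(C)/[CH:8]=[CH:4]/C#N` brings C8 and C4, the two atoms of its double bond. Two new bonds form, C9-C4 and O1-C8. C9-N3 drops to a single bond, and C4-C8 drops to a single bond. The cyano group stays on C4, the dimethylamino group stays on C8, and the chain with the ester group stays on N3. The drawn product holds all these atoms in one closed ring.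

The saddle point and the minima on both sides were optimised at B3LYP-D3(BJ)/def2-SVP, and every other level here is a single point on those structures. What is open can be put as questions. How high is the barrier at each level? How far does that number differ from one level to another? What reaction energy belongs to each level?

The setting, unless another is named: electronic energy, B3LYP-D3(BJ)/def2-SVP, the gas phase, with a barrier measured from the separated molecules. We take the single points one functional after another, and within a functional one basis set after another, and we tell the shifts before the barriers themselves.

First, going from B3LYP-D3(BJ)/def2-SVP to B3LYP-D3(BJ)/def2-TZVP//B3LYP-D3(BJ)/def2-SVP, in electronic energy in the gas phase, raises the barrier, counted from the separated molecules, by 6.0 kcal/mol. Next, going from B3LYP-D3(BJ)/def2-SVP to M06-2X/6-31G(d)//B3LYP-D3(BJ)/def2-SVP, in electronic energy in the gas phase, raises the barrier, counted from the separated molecules, by 1.7 kcal/mol. With another basis set, going from B3LYP-D3(BJ)/def2-SVP to M06-2X/6-311+G(d,p)//B3LYP-D3(BJ)/def2-SVP, in electronic energy in the gas phase, raises the barrier, counted from the separated molecules, by 4.9 kcal/mol. Then going from B3LYP-D3(BJ)/def2-SVP to M06-2X/def2-TZVP//B3LYP-D3(BJ)/def2-SVP, in electronic energy in the gas phase, raises the barrier, counted from the separated molecules, by 7.3 kcal/mol. Finally, going from B3LYP-D3(BJ)/def2-SVP to ωB97X-D/def2-TZVP//B3LYP-D3(BJ)/def2-SVP, in electronic energy in the gas phase, raises the barrier, counted from the separated molecules, by 7.9 kcal/mol.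

Now the barriers themselves, beginning from the level of the geometry and keeping the same order. The step starts from a 4.6 kcal/mol barrier in electronic energy above the separated molecules at B3LYP-D3(BJ)/def2-SVP in the gas phase. Next comes a 10.6 kcal/mol barrier in electronic energy above the separated molecules at B3LYP-D3(BJ)/def2-TZVP//B3LYP-D3(BJ)/def2-SVP in the gas phase. The series continues with a 6.3 kcal/mol barrier in electronic energy above the separated molecules at M06-2X/6-31G(d)//B3LYP-D3(BJ)/def2-SVP in the gas phase. Then stands a 9.5 kcal/mol barrier in electronic energy above the separated molecules at M06-2X/6-311+G(d,p)//B3LYP-D3(BJ)/def2-SVP in the gas phase. After that comes an 11.9 kcal/mol barrier in electronic energy above the separated molecules at M06-2X/def2-TZVP//B3LYP-D3(BJ)/def2-SVP in the gas phase. The series closes with a 12.5 kcal/mol barrier in electronic energy above the separated molecules at ωB97X-D/def2-TZVP//B3LYP-D3(BJ)/def2-SVP in the gas phase.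

That leaves the two sides of the step, reactants and product, in the same order of levels.

The series opens with a reaction energy that comes to -22.8 kcal/mol in electronic energy between the separate, relaxed molecules of the two sides at B3LYP-D3(BJ)/def2-SVP in the gas phase. Next comes a reaction energy that comes to -16.0 kcal/mol in electronic energy between the separate, relaxed molecules of the two sides at B3LYP-D3(BJ)/def2-TZVP//B3LYP-D3(BJ)/def2-SVP in the gas phase. It continues with a reaction energy that comes to -36.2 kcal/mol in electronic energy between the separate, relaxed molecules of the two sides at M06-2X/6-31G(d)//B3LYP-D3(BJ)/def2-SVP in the gas phase. Then stands a reaction energy that comes to -30.0 kcal/mol in electronic energy between the separate, relaxed molecules of the two sides at M06-2X/6-311+G(d,p)//B3LYP-D3(BJ)/def2-SVP in the gas phase. After that comes a reaction energy that comes to -27.4 kcal/mol in electronic energy between the separate, relaxed molecules of the two sides at M06-2X/def2-TZVP//B3LYP-D3(BJ)/def2-SVP in the gas phase. The series closes with a reaction energy that comes to -24.6 kcal/mol in electronic energy between the separate, relaxed molecules of the two sides at ωB97X-D/def2-TZVP//B3LYP-D3(BJ)/def2-SVP in the gas phase.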